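The bonds to be made and broken in `CC[S+:2]([CH2:9][CH3:4])[CH-:7]CC(C)C>>[CH2:4]=[CH2:9].CC[S:2][CH2:7]CC(C)C` are H4-C7, which forms, and H4-C4 and C9-S2, which break. As drawn, from left to right, this step is an alpha',beta elimination of a free sulfonium ylide over five centres, the ylide carbon taking the beta hydrogen, giving an alkene and a sulfide.

Reading the left side of the drawing, S2 carries the formal positive charge and its neighbour C7 the formal negative charge. S2 also bears two ethyl groups, and only one of them takes part: the one in which C9 is bonded to S2 and C4 carries H4. C7 bears one hydrogen of its own and a branched alkyl chain. On the right side, the former H4 stands on C7, S2 is neutral, and the sulfide keeps the unlabelled ethyl group and the chain. C4-C9 rises to a double bond, and these two carbons leave as ethene.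

The structures leave two quantities open. How high is the saddle point between these two sides, and what energy separates the sides? A further question belongs to any review of such a case: how far do those numbers differ from level to level?

The saddle point and the minima on both sides were optimised at B3LYP-D3(BJ)/def2-SVP. Each other level discussed here is a single point on those geometries. Energies are given in electronic energy at B3LYP-D3(BJ)/def2-SVP in the gas phase and a barrier is counted from the reactant at its lowest located minimum, unless something else is named.

For this step the calculation finds a barrier that comes to 10.9 kcal/mol above the reactant at its lowest located minimum, in electronic energy at B3LYP-D3(BJ)/def2-SVP in the gas phase. Beside that barrier stands a reaction energy of -27.9 kcal/mol between the separate, relaxed molecules of the two sides, in electronic energy at B3LYP-D3(BJ)/def2-SVP in the gas phase.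

Next comes the single point at B3LYP/6-31G(d), a level with a basis set of its own. It yields a barrier that comes to 12.0 kcal/mol above the reactant at its lowest located minimum, in electronic energy at B3LYP/6-31G(d)//B3LYP-D3(BJ)/def2-SVP in the gas phase. For the two sides, this single point returns a reaction energy of -34.3 kcal/mol between the separate, relaxed molecules of the two sides, in electronic energy at B3LYP/6-31G(d)//B3LYP-D3(BJ)/def2-SVP in the gas phase.

The third level, ωB97X-D/def2-SVP, carries another functional on the basis set of the geometry's own level. Its single point yields a barrier that comes to 15.7 kcal/mol above the reactant at its lowest located minimum, in electronic energy at ωB97X-D/def2-SVP//B3LYP-D3(BJ)/def2-SVP in the gas phase. The balance between the two sides then stands at a reaction energy of -28.4 kcal/mol between the separate, relaxed molecules of the two sides, in electronic energy at ωB97X-D/def2-SVP//B3LYP-D3(BJ)/def2-SVP in the gas phase. Set against B3LYP-D3(BJ)/def2-SVP, ωB97X-D/def2-SVP//B3LYP-D3(BJ)/def2-SVP raises the barrier, counted from the reactant at its lowest located minimum, by 4.8 kcal/mol; both barriers are in electronic energy in the gas phase.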